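`C[c:1]1[n:8][cH:4][c:5](C)[nH:6]1`

Two bonds carry this step: C1-C4 forms and N6-C1 breaks. The starting material is `C[c:1]1[n:8][cH:4][c:5](C)[nH:6]1`, a five-membered ring of C1, N8, C4, C5 and N6, with a methyl group on C1, another on C5, and a hydrogen on N6. The product is `[H]/[N:6]=[C:5](\C)[CH:4]1[N:8]=[C:1]1C`. Once N6 has let go of C1 and C1 has bonded to C4, the atoms C1, C4 and N8 make up a three-membered ring. C5 and N6 end up outside that ring as a side chain on C4, and N6 still holds its hydrogen. In the drawn product N6-C5 is a double bond and so is C1-N8, while C4 has only single bonds to its neighbours. At the saddle point the reacting atoms form a ring of four atoms.

For somebody who makes molecules, the first thing to ask of such a ring contraction is plain. How high is the climb, and how much does the answer depend on the level named beside it? Where does the product lie against the starting ring? The saddle point and the minima on both sides of it were optimised at B3LYP-D3(BJ)/def2-SVP, and the other levels are single points on those structures.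

A word on conventions comes before any energy: unless something else is named, an energy here is an electronic energy at B3LYP-D3(BJ)/def2-SVP in the gas phase, and a barrier is counted from the minimum at the reactant end of the path. For the climb from the five-membered ring, the calculation gives a 101.7 kcal/mol barrier in electronic energy above the minimum at the reactant end of the path at B3LYP-D3(BJ)/def2-SVP in the gas phase. For the product end, it gives a 56.1 kcal/mol reaction energy in electronic energy between the minima at the two ends of the path at B3LYP-D3(BJ)/def2-SVP in the gas phase.

What happens when the dispersion term is left out? The calculation then gives a 101.9 kcal/mol barrier in electronic energy above the minimum at the reactant end of the path at B3LYP/def2-SVP//B3LYP-D3(BJ)/def2-SVP in the gas phase. The reaction energy comes out as a 55.9 kcal/mol reaction energy in electronic energy between the minima at the two ends of the path at B3LYP/def2-SVP//B3LYP-D3(BJ)/def2-SVP in the gas phase. As for the term itself, at B3LYP-D3(BJ)/def2-SVP, in electronic energy, the D3(BJ) dispersion term moves the barrier, counted from the minimum at the reactant end of the path, by 0.1 kcal/mol, which counts as about the same.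

Next comes the remaining level. Here the calculation gives a 100.3 kcal/mol barrier in electronic energy above the minimum at the reactant end of the path at M06-2X/def2-TZVP//B3LYP-D3(BJ)/def2-SVP in the gas phase. For the product end it gives a 51.7 kcal/mol reaction energy in electronic energy between the minima at the two ends of the path at M06-2X/def2-TZVP//B3LYP-D3(BJ)/def2-SVP in the gas phase. Set against the level of the geometries, going from B3LYP-D3(BJ)/def2-SVP to M06-2X/def2-TZVP//B3LYP-D3(BJ)/def2-SVP, in electronic energy in the gas phase, lowers the barrier, counted from the minimum at the reactant end of the path, by 1.4 kcal/mol.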